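`C[CH:5]=[C:9]=O.C1COC(C[CH:3]=[O:6])O1`

Let us start with what has to happen on the board. C5-C3 is a new bond and C9-O6 is a new bond, both made in the same step. C5-C9 drops to a single bond, and C3-O6 drops to a single bond. We can write the methyl member out in full: `C[CH:5]=[C:9]=O.C1COC(C[CH:3]=[O:6])O1>>C[C@@H:5]1[C:9](=O)[O:6][C@@H:3]1CC1OCCO1`. The drawn product `C[C@@H]1C(=O)O[C@@H]1CC1OCCO1` holds a four-membered ring, beside the five-membered ring that it brings along from the aldehyde `O=CCC1OCCO1`.

Now we change one thing. The reactant `C[CH:5]=[C:9]=O` carries a methyl group on C5, and in `O=C=CF` a fluoro group stands on that same atom. The aldehyde stays as it is. The varied group sits directly on an atom that gains a bond.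

That leaves us with some open questions. What does this one swap do to the barrier? What happens at C5-C3, the new bond at the very atom that carries the group? And what happens at C9-O6, whose carbon is the neighbour of C5?

Energies are given in electronic energy at ωB97M-V/def2-TZVP//B3LYP-D3(BJ)/def2-SVP in the gas phase, unless something else is named, and a barrier is counted from the separated molecules. For this one swap, the calculation finds that from the fluoro member to the methyl member the barrier in electronic energy above the separated molecules at ωB97M-V/def2-TZVP//B3LYP-D3(BJ)/def2-SVP in the gas phase goes up by 9.9 kcal/mol, from 13.2 kcal/mol to 23.1 kcal/mol.

Let us put the two saddle points side by side. The group stands on C5. The bond to look at next is C5-C3. In the two optimised structures, C5-C3 at the transition state of the methyl member, 2.28 Å, is shorter than that bond at the transition state of the fluoro member, 2.37 Å. For C9-O6, the other new bond, C9-O6 at the transition state of the fluoro member, 1.86 Å, and that bond at the transition state of the methyl member, 1.83 Å, are about the same.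

Lengths are one measure, and bond orders are another. By bond order is meant the Wiberg bond order in the IAO basis, at B3LYP-D3(BJ)/def2-SVP. How far have the two forming bonds come, taken as a pair? From the computed bond orders, the mean share of their change in bond order that the two forming bonds have made at the transition state of the methyl member, 35%, is larger than that at the transition state of the fluoro member, 29%. On the path as a whole, the transition state is early in both members. How evenly do the bonds share that change? Here the computed structures give us a single measure for each member: the synchronicity at the transition state of the fluoro member, 0.82, is smaller than that at the transition state of the methyl member, 0.91.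

Where does each member end up once the four-membered ring is closed? Across the whole step, the calculation has it that the reaction energy in electronic energy between the separate, relaxed molecules of the two sides at ωB97M-V/def2-TZVP//B3LYP-D3(BJ)/def2-SVP in the gas phase for the fluoro member, -45.8 kcal/mol, is lower than that for the methyl member, -35.5 kcal/mol. For a second reading of the two barriers, the barrier in electronic energy above the separated molecules at B3LYP-D3(BJ)/def2-SVP in the gas phase for the methyl member, 19.2 kcal/mol, is higher than that for the fluoro member, 8.6 kcal/mol.

Does the C5-C3 distance at the transition state go along with the barrier in this pair?

In this pair the lower barrier in electronic energy above the separated molecules at ωB97M-V/def2-TZVP//B3LYP-D3(BJ)/def2-SVP in the gas phase goes with the longer C5-C3 distance at the transition state.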